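Bonds to make in `COC(=O)[N:7]=[N+:3]=[N-:8].FC(F)[C:5]#[CH:6]>>COC(=O)[n:7]1[n:3][n:8][c:5](C(F)F)[cH:6]1`: N7-C6 and N8-C5. No atom leaves either molecule, and nothing is drawn as breaking apart. N7, N3 and N8 form the azide chain, and its two end atoms, N7 and N8, are the ones that pick up carbon. N7 carries the methyl ester group. C5 carries the difluoromethyl group, and C6 keeps its hydrogen. C6-C5 is drawn triple on the left and lies in the ring on the right, and N3-N8 belongs to the azide chain on the left and to the ring on the right. The product ring has five atoms: N7, N3, N8, C5 and C6.

As drawn, from left to right, this step is a 1,3-dipolar cycloaddition of an azide to an alkyne.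

The saddle point and the minima on both sides were optimised at B3LYP-D3(BJ)/def2-SVP, and each other level here is a single point on those geometries. What I want to pin down: how high is the saddle point at the level that found it? What do three other levels give for that very saddle point? How far does each barrier lie from the first one?

For these notes, unless something else is named, an energy here is an electronic energy at B3LYP-D3(BJ)/def2-SVP in the gas phase and a barrier is counted from the separated molecules. The optimised saddle point has a 12.7 kcal/mol barrier in electronic energy above the separated molecules at B3LYP-D3(BJ)/def2-SVP in the gas phase. Keeping the basis set, the first single point gives a 17.4 kcal/mol barrier in electronic energy above the separated molecules at B3LYP/def2-SVP//B3LYP-D3(BJ)/def2-SVP in the gas phase. A new functional with a new basis set comes next, with a 21.7 kcal/mol barrier in electronic energy above the separated molecules at M06-2X/def2-TZVP//B3LYP-D3(BJ)/def2-SVP in the gas phase. The last single point gives an 18.9 kcal/mol barrier in electronic energy above the separated molecules at ωB97X-D/6-311+G(d,p)//B3LYP-D3(BJ)/def2-SVP in the gas phase.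

Now the product end of the step, in the same order. The geometry's own level has a reaction energy of -71.8 kcal/mol in electronic energy between the separate, relaxed molecules of the two sides at B3LYP-D3(BJ)/def2-SVP in the gas phase. The first single point has a reaction energy of -66.9 kcal/mol in electronic energy between the separate, relaxed molecules of the two sides at B3LYP/def2-SVP//B3LYP-D3(BJ)/def2-SVP in the gas phase. The second has a reaction energy of -67.7 kcal/mol in electronic energy between the separate, relaxed molecules of the two sides at M06-2X/def2-TZVP//B3LYP-D3(BJ)/def2-SVP in the gas phase. The last has a reaction energy of -71.7 kcal/mol in electronic energy between the separate, relaxed molecules of the two sides at ωB97X-D/6-311+G(d,p)//B3LYP-D3(BJ)/def2-SVP in the gas phase.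

Back to the saddle point for the shifts, level by level, in that order again. To start with, going from B3LYP-D3(BJ)/def2-SVP to B3LYP/def2-SVP//B3LYP-D3(BJ)/def2-SVP, in electronic energy in the gas phase, raises the barrier, counted from the separated molecules, by 4.7 kcal/mol. For the second single point, going from B3LYP-D3(BJ)/def2-SVP to M06-2X/def2-TZVP//B3LYP-D3(BJ)/def2-SVP, in electronic energy in the gas phase, raises the barrier, counted from the separated molecules, by 9.0 kcal/mol. And for the last, going from B3LYP-D3(BJ)/def2-SVP to ωB97X-D/6-311+G(d,p)//B3LYP-D3(BJ)/def2-SVP, in electronic energy in the gas phase, raises the barrier, counted from the separated molecules, by 6.2 kcal/mol.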